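The two partners are `C[CH:2]=[O:1]` and `C[C:6]1=N[C:7]1(C)[OH:5]`, and the product is `C[C:7](=[O:5])/N=[C:6](/C)[CH:2](C)[OH:1]`. In the aldehyde, C2 carries a methyl group, a hydrogen atom and the doubly bonded oxygen O1. The other partner is a three-membered ring made of C6, C7 and a nitrogen atom. C6 is doubly bonded to that nitrogen and bears a methyl group. C7 bears a methyl group and the hydroxyl group, whose oxygen is O5 and whose hydrogen is H5. The drawn structures require four changes: C2-C6 forms, O1-H5 forms, C7-C6 breaks and O5-H5 breaks. With them, C7-O5 rises to a double bond and C2-O1 drops to a single bond. The atoms C2, O1, H5, O5, C7 and C6 make up a ring of six reacting atoms at the transition state.

What would one expect from these structures alone? The forecaster reasoned that opening the small ring and turning the hydroxyl-bearing carbon into a carbonyl group should push the step forward. The forecaster thought that C6 would be an unwilling nucleophilic end, and it reasoned that the aldehyde would be an unactivated electrophile. Weighing the two sides, it expected a barrier of middling height above the complex. On the course of events, the forecaster pictured a carbon-bonding stage and expected a proton-transfer and ring-cleavage stage to come afterwards. The proton should move, the forecaster argued, only once negative charge had gathered on O1. Within the proton's motion, it expected O5-H5 to change before O1-H5, because the breaking ring bond would push O5 toward carbonyl character. The transition state was expected to be central.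

Two conventions are needed for what comes next. For the bonds, by bond order is meant the Wiberg bond order in the IAO basis, by charge the IAO charge. For the energies, energies are given in electronic energy at B3LYP-D3(BJ)/def2-SVP in the gas phase, unless something else is named, and a barrier is counted from the complex of the two partners.

The path can now be walked from the reactant end. At its start the matter of interest is where H5 stands between the two oxygen atoms and what separates the two carbon atoms C2 and C6: at 1% of the stretch of the path in which the bonds change the electronic energy at B3LYP-D3(BJ)/def2-SVP in the gas phase is 17.1 kcal/mol above the complex of the two partners, with C2-C6 at 2.56 Å (bond order 0.05), O1-H5 at 1.71 Å (0.09), C7-C6 at 1.55 Å (0.86), O5-H5 at 0.98 Å (0.77).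

The next place to look is the top of the profile, and its position is a question in itself. According to the calculation, the transition state comes at 36% of the stretch of the path in which the bonds change. The same four bonds are inspected there: at 36% of the stretch of the path in which the bonds change the electronic energy at B3LYP-D3(BJ)/def2-SVP in the gas phase is 31.8 kcal/mol above the complex of the two partners, with C2-C6 at 2.28 Å (bond order 0.33), O1-H5 at 1.34 Å (0.32), C7-C6 at 1.81 Å (0.43), O5-H5 at 1.11 Å (0.54). As to the ring bond and the new carbon-carbon bond, at the transition state, C2-C6 is less advanced than C7-C6. For the two bonds to H5, at the transition state, O5-H5 and O1-H5 are about equally far along.

On the position of the saddle point: the blind forecast that the transition state would be central does not hold: judged by how far the bond changes have come, the transition state is early. On the course of the path: the forecast that the path would run in two stages does not hold: along the path the bonds change in one stage. On the sequence within the proton transfer: the forecast that O5-H5 would change before O1-H5 along the path stays open: the calculation does not settle it.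

There remains the height of the climb. The calculation gives a barrier of 31.8 kcal/mol in electronic energy above the complex of the two partners at B3LYP-D3(BJ)/def2-SVP in the gas phase. On the same geometries it gives a barrier of 36.3 kcal/mol in electronic energy above the complex of the two partners at ωB97M-V/def2-TZVP//B3LYP-D3(BJ)/def2-SVP in the gas phase. On the height: the blind forecast of 22.0 kcal/mol for the barrier in electronic energy above the complex of the two partners at B3LYP-D3(BJ)/def2-SVP in the gas phase came out 9.8 kcal/mol too low.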